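`C[C:7]([CH:3]=[CH2:8])=[CH2:4].Fc1cccc(C[CH:5]=[O:2])c1`

On C7 of `C[C:7]([CH:3]=[CH2:8])=[CH2:4]` sits a methyl group, next to the methylene end C4; the other methylene end, C8, hangs on C3, which bears a hydrogen. C5 of `Fc1cccc(C[CH:5]=[O:2])c1` carries a hydrogen and a methylene group that leads to a fluorophenyl ring, and O2 is its carbonyl oxygen. The whole step is drawn as `C[C:7]([CH:3]=[CH2:8])=[CH2:4].Fc1cccc(C[CH:5]=[O:2])c1>>C[C:7]1=[CH:3][CH2:8][C@H:5](Cc2cccc(F)c2)[O:2][CH2:4]1`. As drawn, from left to right, this step is a hetero-Diels-Alder reaction of a diene with a heterodienophile. Two bonds form, C8-C5 and C4-O2. C5-O2 drops to a single bond, C3-C7 rises to a double bond, and C8-C3 and C7-C4 drop to single bonds. The reacting atoms form a ring of six atoms at the transition state, which is endo.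

What should this step cost? The forecaster reasoned that a carbonyl group would be a poorer dienophile than an electron-poor alkene. It reasoned that the barrier would stay up without an acid to activate the carbonyl. An alkyl group on C5 in place of a withdrawing one should push the barrier up further, and the methyl group on C7 should lower it only a little. The forecaster reasoned that trading two pi bonds for two sigma bonds would release energy. It reasoned that spending a strong carbonyl pi bond would leave the release smaller than in an all-carbon cycloaddition.

Energies are given in electronic energy at ωB97M-V/def2-TZVP//B3LYP-D3(BJ)/def2-SVP in the gas phase and a barrier is counted from the separated molecules, unless something else is named. How high is the saddle point? The calculation finds a barrier that comes to 24.6 kcal/mol in electronic energy above the separated molecules at ωB97M-V/def2-TZVP//B3LYP-D3(BJ)/def2-SVP in the gas phase. As for that height, the blind forecast of 28.0 kcal/mol for the barrier in electronic energy above the separated molecules at ωB97M-V/def2-TZVP//B3LYP-D3(BJ)/def2-SVP in the gas phase was 3.4 kcal/mol too high.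

Does the number stay put when the kind of energy changes? With zero-point energy the saddle point stands at a barrier that comes to 26.7 kcal/mol in electronic energy with zero-point energy above the separated molecules at ωB97M-V/def2-TZVP//B3LYP-D3(BJ)/def2-SVP in the gas phase. Next comes a barrier that comes to 25.7 kcal/mol in enthalpy above the separated molecules at ωB97M-V/def2-TZVP//B3LYP-D3(BJ)/def2-SVP in the gas phase. Passing to free energy yields a barrier that comes to 41.3 kcal/mol in free energy (harmonic, 1 atm) above the separated molecules at ωB97M-V/def2-TZVP//B3LYP-D3(BJ)/def2-SVP in the gas phase. Treating the low modes after Grimme gives a barrier that comes to 41.5 kcal/mol in free energy (low modes after Grimme, 1 atm) above the separated molecules at ωB97M-V/def2-TZVP//B3LYP-D3(BJ)/def2-SVP in the gas phase.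

The standard state of a dissolved species is a fixed concentration, the molar one, in place of the fixed pressure of a gas. On that scale the two treatments show a barrier that comes to 39.4 kcal/mol in free energy (harmonic, 1 M) above the separated molecules at ωB97M-V/def2-TZVP//B3LYP-D3(BJ)/def2-SVP in the gas phase and a barrier that comes to 39.6 kcal/mol in free energy (low modes after Grimme, 1 M) above the separated molecules at ωB97M-V/def2-TZVP//B3LYP-D3(BJ)/def2-SVP in the gas phase.

What happens when the geometries stay and the method changes? With the saddle point and the minima on both sides kept as optimised at B3LYP-D3(BJ)/def2-SVP, the barrier in electronic energy above the separated molecules in the gas phase comes to 16.7 kcal/mol at B3LYP-D3(BJ)/def2-SVP, 16.1 kcal/mol at B3LYP-D3(BJ)/6-31G(d), 22.3 kcal/mol at B3LYP-D3(BJ)/def2-TZVP, 23.1 kcal/mol at M06-2X/6-311+G(d,p) and 24.6 kcal/mol at ωB97M-V/def2-TZVP. Take these one at a time. With B3LYP-D3(BJ)/def2-SVP as the reference, B3LYP-D3(BJ)/6-31G(d)//B3LYP-D3(BJ)/def2-SVP moves the barrier, counted from the separated molecules, by no more than 0.6 kcal/mol, in electronic energy in the gas phase: the two values count as about the same. Next, with B3LYP-D3(BJ)/def2-SVP as the reference, B3LYP-D3(BJ)/def2-TZVP//B3LYP-D3(BJ)/def2-SVP gives a barrier, counted from the separated molecules, that is 5.6 kcal/mol higher, in electronic energy in the gas phase. Then, with B3LYP-D3(BJ)/def2-SVP as the reference, M06-2X/6-311+G(d,p)//B3LYP-D3(BJ)/def2-SVP gives a barrier, counted from the separated molecules, that is 6.4 kcal/mol higher, in electronic energy in the gas phase.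

Where does the step lead? The path ends at a -21.1 kcal/mol reaction energy in electronic energy between the minima at the two ends of the path at ωB97M-V/def2-TZVP//B3LYP-D3(BJ)/def2-SVP in the gas phase. A second value is a -20.8 kcal/mol reaction energy in electronic energy between the minima at the two ends of the path at B3LYP-D3(BJ)/def2-SVP in the gas phase. The separate molecules show a -29.1 kcal/mol reaction energy in electronic energy between the separate, relaxed molecules of the two sides at ωB97M-V/def2-TZVP//B3LYP-D3(BJ)/def2-SVP in the gas phase. The blind forecast of -17.0 kcal/mol for the reaction energy in electronic energy between the separate, relaxed molecules of the two sides at ωB97M-V/def2-TZVP//B3LYP-D3(BJ)/def2-SVP in the gas phase was 12.1 kcal/mol too high.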